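`C[C:6](C)=[N+:2](Cc1ccccc1)[BH3-:1]>>C[CH:6](C)[N:2](Cc1ccccc1)[BH2:1]`

`C[C:6](C)=[N+:2](c1ccco1)[BH3-:1]>>C[CH:6](C)[N:2](c1ccco1)[BH2:1]`

Taken from left to right as drawn, the one reaction is a hydride shift from boron to carbon in the Lewis adduct of a borane and an imine and so is the other.

The single change between the two structures is the group on N2: a benzyl group in the benzyl member, a 2-furyl group in the 2-furyl member. The left-hand side of each reaction is one adduct, in which N2 is bonded to B1, a boron bearing three hydrogens, among them H1, and doubly bonded to C6, the carbon bearing two methyl groups. N2 carries a formal positive charge and B1 a formal negative charge. The right-hand side is one neutral molecule, in which B1 bears two hydrogens and C6 bears the former H1. H1-C6 is the new bond, and B1-H1 breaks. C6-N2 drops to a single bond. These changes are the same in both members. The varied group stands on N2 on both sides, an atom whose bonds change, and none of the group's own bonds changes. In the benzyl member a methylene carbon is bonded to N2, and the phenyl ring is attached to that carbon, one atom away from N2. In the 2-furyl member a carbon of the furan ring, next to the ring oxygen, is bonded to N2 directly.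

A reaction energy is, for both members, the difference between the reactant and the product, each at its lowest located minimum, left-hand side subtracted from right-hand side; only the level changes; the reaction energies stay electronic and in the gas phase; a difference of 1.0 kcal/mol or less is too close to call; above that, the lower reaction energy is the more negative or less positive one; reactants and products keep the structures optimised at B3LYP-D3(BJ)/def2-SVP, at whichever level their energy is computed.

Taken at M06-2X/def2-TZVP, the reaction energy is -24.0 kcal/mol in the benzyl member's case and -28.3 kcal/mol in the 2-furyl member's: a difference of 4.3 kcal/mol, and the 2-furyl member lies lower.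

The benzyl member has a reaction energy of -23.2 kcal/mol at ωB97M-V/def2-TZVP, the 2-furyl member one of -27.8 kcal/mol; the difference comes to 4.6 kcal/mol, and the lower value belongs to the 2-furyl member.

The difference, the 2-furyl member's reaction energy less the benzyl member's, is itself a reaction energy: that of a formal exchange, the 2-furyl member's reaction run forwards and the benzyl member's run backwards.

The shifts from M06-2X/def2-TZVP to ωB97M-V/def2-TZVP are +0.8 kcal/mol (the benzyl member) and +0.5 kcal/mol (the 2-furyl member); the difference between the two changes by 0.3 kcal/mol, from -4.3 kcal/mol to -4.6 kcal/mol.

The count for this class covers 115 pairs built from 80 reactions: one reaction energy shifts by 0.6 kcal/mol and a pair's difference by 0.2 kcal/mol (median sizes); in eight pairs out of ten the difference changes by 0.4 kcal/mol at most; a lower member is named at M06-2X/def2-TZVP in 82 pairs; at ωB97M-V/def2-TZVP that member stays lower in 78, gives way in none, and the call is too close in 4; this pair was itself counted.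

Given a further pair from this class, estimate the difference at ωB97M-V/def2-TZVP by the one at M06-2X/def2-TZVP; eight times out of ten the two lie within 0.4 kcal/mol; in 78 of the 82 ranked pairs the lower member stays the same; the 0.2 kcal/mol of a difference compares with 0.6 kcal/mol for a reaction energy on its own: at least double; the accuracy of either level is not what these counts test.

Carried over unchanged, this pair's difference would be off by 0.3 kcal/mol, within the 0.4 kcal/mol allowed; the 2-furyl member stays the lower member, at M06-2X/def2-TZVP and at ωB97M-V/def2-TZVP.

How often such an estimate holds was counted on some computed cases of the class; for further cases it may hold less often.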